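`FC(F)(F)[C:4]([CH:9]=[C:2]=[O:8])=[O:6].CS[C:3]#[CH:10]>>CS[c:3]1[o:6][c:4](C(F)(F)F)[cH:9][c:2](=[O:8])[cH:10]1`

`c1ccc([C:4]([CH:9]=[C:2]=[O:8])=[O:6])cc1.CS[C:3]#[CH:10]>>CS[c:3]1[o:6][c:4](-c2ccccc2)[cH:9][c:2](=[O:8])[cH:10]1`

The two reactions drawn here belong to one class: read from left to right, each is a [4+2] cycloaddition of an alpha-oxoketene with an alkyne to a 4H-pyran-4-one.

Same in both reactions: the alkyne partner, the ketene unit of the other partner, and the bonds drawn as forming. The alkyne is terminal: C3 carries a sulfur bearing a methyl group, and C10 carries a hydrogen. In the other partner, O8 is double-bonded to C2 and C2 is double-bonded to C9. C9 carries one hydrogen and is joined to the ketone carbon C4, whose carbonyl oxygen is O6. Two bonds form, O6-C3 and C2-C10, in both the trifluoromethyl member and the phenyl member. No bond breaks as drawn. Around the new ring, C4-C9 rises to a double bond, O6-C4 drops to a single bond, C9-C2 drops to a single bond, and C3-C10 drops to a double bond.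

The one group changed is the substituent on C4: trifluoromethyl in the trifluoromethyl member, phenyl in the phenyl member. C4 takes part in neither new bond, but it is directly bonded to O6, one end of O6-C3.

Each product has a six-membered ring holding one oxygen. Going round it, the atoms run O6, C3, C10, C2, C9, C4. In that ring, C3 carries the sulfur and its methyl group, C2 carries the carbonyl oxygen O8, and C4 carries the trifluoromethyl or phenyl group.

Either member's barrier starts from the separated molecules; electronic energy and the gas phase apply to every barrier here; which barrier is the lower is said only for gaps over 1.0 kcal/mol; each structure is the one optimised at B3LYP-D3(BJ)/def2-SVP, whatever the level of its energy.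

For the trifluoromethyl member the barrier at M06-2X/def2-TZVP is 9.5 kcal/mol, for the phenyl member it is 13.1 kcal/mol, a gap of 3.6 kcal/mol with the trifluoromethyl member as the lower.

At ωB97M-V/def2-TZVP one finds a barrier of 9.8 kcal/mol for the trifluoromethyl member and of 13.2 kcal/mol for the phenyl member: the two lie 3.4 kcal/mol apart, and the trifluoromethyl member has the lower barrier.

Going from M06-2X/def2-TZVP to ωB97M-V/def2-TZVP, the barrier of the trifluoromethyl member moves by +0.3 kcal/mol, that of the phenyl member by +0.1 kcal/mol; taken as the phenyl member's barrier less the trifluoromethyl member's, the gap is +3.6 kcal/mol at M06-2X/def2-TZVP and +3.4 kcal/mol at ωB97M-V/def2-TZVP, a move of 0.2 kcal/mol.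

With 333 pairs of 229 reactions of this class counted, a single barrier moves by a median of 0.9 kcal/mol, the gap of a pair by a median of 0.3 kcal/mol, signs left aside; eight of ten gaps stay within 0.5 kcal/mol; among the 231 pairs with a called gap at M06-2X/def2-TZVP the order is the same at ωB97M-V/def2-TZVP for 212, the other way round for none and too close to call for 19; this pair is one of those counted.

For a further pair of this class, the gap at M06-2X/def2-TZVP stands for the gap at ωB97M-V/def2-TZVP, give or take 0.5 kcal/mol in eight cases of ten; against a gap's 0.3 kcal/mol, a barrier's own median move is 0.9 kcal/mol: twice as much or more; none of these numbers says how accurate either level is.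

Worked on this pair: a move of 0.2 kcal/mol, within the allowance of 0.5 kcal/mol; and the order stands: the lower barrier is the trifluoromethyl member's at M06-2X/def2-TZVP and at ωB97M-V/def2-TZVP.

How often such an estimate holds was counted on some computed cases of the class; for further cases it may hold less often.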